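The question is which bonds change in `COC(=O)[C:8]1=[CH:2][C@H:3]2[C:11](=O)[O:6][C@@H:4]1[C:1](C)=[C:9]2C=O>>COC(=O)[c:8]1[cH:2][cH:3][c:9](C=O)[c:1](C)[cH:4]1.O=[C:11]=[O:6]` and how high the barrier of that step stands. In the reactant `COC(=O)[C:8]1=[CH:2][C@H:3]2[C:11](=O)[O:6][C@@H:4]1[C:1](C)=[C:9]2C=O`, the methyl ester group sits on C8, a methyl group on C1 and a formyl group on C9, while C2, C3 and C4 carry one hydrogen each. C3 and C4 are the two bridgeheads: C3 holds the carbonyl carbon C11 of a lactone bridge, and C4 holds the ring oxygen O6 of that bridge. The step drawn here, read from left to right, is a retro-Diels-Alder loss of carbon dioxide from the bicyclic adduct of a 2-pyrone and an alkyne. The reactant has a six-membered carbocycle of C8, C2, C3, C9, C1 and C4, with double bonds drawn at C2-C8 and C9-C1, and C11 and O6 span it between C3 and C4. Two bonds break in the same step: C3-C11 and C4-O6. C11 and O6 leave as `O=[C:11]=[O:6]`, and O6-C11 rises to a double bond there. The six ring carbons remain as the benzene ring of `COC(=O)[c:8]1[cH:2][cH:3][c:9](C=O)[c:1](C)[cH:4]1`, where C8 and C9 stand para to each other and C1 stands ortho to C9. C3-C2, C3-C9, C8-C4 and C4-C1, drawn single in the reactant, gain double-bond character in that ring, while C2-C8 and C9-C1 become bonds of the same benzene ring. C3 and C4 are stereocentres in the reactant and are flat ring carbons in the product. Every barrier is taken from the reactant at its lowest located minimum; the barriers told here are electronic energies, all at B3LYP-D3(BJ)/def2-SVP; the geometries are those optimised in the gas phase, and a solvent model enters by single-point energies on them. The barrier of this step is 17.9 kcal/mol in the gas phase, 18.7 kcal/mol in a conductor-like polarizable continuum model of acetonitrile; the shift with the change of medium is +0.8 kcal/mol. Looking at all 367 counted steps of this class, the median of the shifts is -1.0 kcal/mol, and -1.8 kcal/mol to -0.2 kcal/mol is the span of eight in ten; this step, itself counted, lies above that span. If a further step of this class is in question, its barrier in the gas phase less 1.0 kcal/mol stands for the one in the conductor-like model of acetonitrile, plus or minus 0.8 kcal/mol, the span's greatest distance from the median; what the margin covers is the shift's spread among the counted steps, not a model's error; the margin of this class is larger than half of its median shift (0.8 kcal/mol against 1.0 kcal/mol): in eight of ten counted steps the barrier shifts the same way, by -1.8 kcal/mol at one end and -0.2 kcal/mol at the other. Worked through for this step, 17.9 kcal/mol less 1.0 kcal/mol equals 16.9 kcal/mol, while the conductor-like model of acetonitrile gives 18.7 kcal/mol; the two lie 1.8 kcal/mol apart, outside the margin; the barrier in the gas phase, left as it is, lies 0.8 kcal/mol from the value computed in the conductor-like model of acetonitrile: nearer than the rule's estimate.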